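Start with the aldehyde `CO/[CH:9]=[CH:1]/[CH:4]=[O:6]`. A methoxy group sits on C9, and C9 is joined by a double bond to C1. C1 is bonded to C4, the carbonyl carbon, and C4 carries O6 and one hydrogen. The partner is the cis alkene `C/[CH:2]=[CH:3]\C`, with one methyl group on C2 and one on C3. The chain C9, C1, C4, O6 has two ends: C9 with its methoxy group, and O6.

Which bonds must change? The drawn reaction is `CO/[CH:9]=[CH:1]/[CH:4]=[O:6].C/[CH:2]=[CH:3]\C>>CO[C@@H:9]1[CH:1]=[CH:4][O:6][C@H:3](C)[C@@H:2]1C`. C9-C2 forms and O6-C3 forms, so a ring closes that holds O6, C4, C1, C9, C2 and C3. In the drawn product C1-C4 rises to a double bond. C9-C1 drops to a single bond, C4-O6 drops to a single bond and C2-C3 drops to a single bond.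

By what does the fork run, if the bonds are the same on both sides? Both paths make C9-C2 and O6-C3, and in both the reacting atoms form a ring of six atoms at the transition state. One path goes by the name endo and leads to `CO[C@@H:9]1[CH:1]=[CH:4][O:6][C@H:3](C)[C@@H:2]1C`. The other goes by the name exo and leads to `CO[C@@H:9]1[CH:1]=[CH:4][O:6][C@@H:3](C)[C@H:2]1C`. The reference group for both names is methyl, and the two products differ in the drawn configuration at C2 and C3.

What would one expect of the two barriers from the structures alone? The forecaster pictured the two methyl groups lying over C9, C1 and C4 on the endo path and swung away on the exo path. It reasoned that the methoxy group on C9 would add only a slight penalty to the endo arrangement. The forecaster thought that the methyl groups would gain attractive contact with the pi system there. It judged that a compact transition state would reward that folded geometry. The forecaster expected that the endo path would have the lower barrier.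

Turning to the calculation, unless the sentence names something else, read every energy as electronic energy at ωB97M-V/def2-TZVP on geometries from B3LYP-D3(BJ)/def2-SVP in the gas phase and every barrier as measured from the separated molecules. As to the two barriers, the blind forecast that the endo path would have the lower barrier does not hold: the barrier in electronic energy above the separated molecules at ωB97M-V/def2-TZVP//B3LYP-D3(BJ)/def2-SVP in the gas phase on the endo path, 26.8 kcal/mol, and that on the exo path, 27.8 kcal/mol, are about the same.

How far apart do the reacting atoms stand at the two saddle points? The endo structure shows C9-C2 at 2.07 Å and O6-C3 at 2.05 Å at the endo transition state. Its exo counterpart has C9-C2 at 2.06 Å and O6-C3 at 2.01 Å at the exo transition state.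

What do the two barriers say when set side by side? The barrier in electronic energy above the separated molecules at ωB97M-V/def2-TZVP//B3LYP-D3(BJ)/def2-SVP in the gas phase of the exo path and that of the endo path lie 0.9 kcal/mol apart, which counts as about the same. The endo path and the exo path lie too close to name a winner.

Where do the two transition states part? One bond to look at is O6-C3, and here O6-C3 at the endo transition state, 2.05 Å, is longer than that bond at the exo transition state, 2.01 Å. Charges and the position along the path come next, and by bond order is meant the Wiberg bond order in the IAO basis, by charge the IAO charge, at B3LYP-D3(BJ)/def2-SVP. The transition state is central in both paths. The two paths are about the same in the C9-C2 distance, the charge on C9, the charge on O6, the charge on C2 and the charge on C3, all at the transition state.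

What of the two products? The reaction energy in electronic energy between the separate, relaxed molecules of the two sides at ωB97M-V/def2-TZVP//B3LYP-D3(BJ)/def2-SVP in the gas phase on the exo path, -26.6 kcal/mol, is lower than that on the endo path, -24.5 kcal/mol.

For the geometries' own method, the barrier in electronic energy above the separated molecules at B3LYP-D3(BJ)/def2-SVP in the gas phase on the endo path, 21.0 kcal/mol, and that on the exo path, 21.7 kcal/mol, are about the same.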